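On the left of `COc1cccc([C@@H:2]2[CH:4]=[CH:5][CH2:9]2)c1>>COc1cccc(/[CH:2]=[CH:4]/[CH:5]=[CH2:9])c1`, a benzene ring sits on C2, and that benzene ring carries a methoxy group meta to its point of attachment. As drawn, from left to right, this step is an electrocyclic ring opening of a cyclobutene.

The reactant holds a four-membered ring. Its atoms are C2, C4, C5 and C9. C2 is the one stereocentre of the molecule, drawn with a defined configuration, and it bears the aryl group, one hydrogen and its two ring bonds, to C4 and to C9. C4 and C5 are joined by the double bond of the ring, and each of them bears one hydrogen. C9 is a methylene carbon, with two hydrogens, bonded to C5 and to C2. The methoxy group stands on none of the reacting atoms: the benzene ring lies between its oxygen and C2. C4, C5 and C9 carry nothing but hydrogen beyond their ring bonds.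

The ring bond C2-C9 breaks. C2-C4 rises to a double bond, C5-C9 rises to a double bond, and C4-C5 drops to a single bond. The product is an open chain of four carbons with a new double bond at each end. C2 now bears the aryl group and one hydrogen, and C9 is a methylene end with two hydrogens. The C2-C4 double bond is drawn trans, with the aryl group and C5 on opposite sides, and the product has no stereocentre.

The geometries come from B3LYP-D3(BJ)/def2-SVP; the barriers, electronic energies in the gas phase, count from the reactant at its lowest located minimum. This step's barrier is 27.2 kcal/mol at B3LYP/def2-SVP and 27.3 kcal/mol at B3LYP-D3(BJ)/def2-SVP: it moves by +0.1 kcal/mol. Over 208 steps of the class, computed alike, that change has a median of -0.7 kcal/mol; its middle eight tenths run from -1.0 kcal/mol to +0.1 kcal/mol: this step lies at the upper edge of that span. A next step of this class computed alike: its barrier at B3LYP/def2-SVP plus the class's median, give or take 0.8 kcal/mol, is what to expect at B3LYP-D3(BJ)/def2-SVP: it held in eight of ten or more of these steps. This step's own sum, 26.5 kcal/mol, misses its barrier at B3LYP-D3(BJ)/def2-SVP by 0.8 kcal/mol: within the allowance.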